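`C[C:2]1=[CH:5][C@H:9]2[C:6](=O)[O:7][C@@H:1]1[CH:10]=[C:11]2C(F)(F)F>>C[c:2]1[cH:5][cH:9][c:11](C(F)(F)F)[cH:10][cH:1]1.O=[C:6]=[O:7]`

`C[C:2]1=[CH:5][C@H:9]2[C:6](=O)[O:7][C@@H:1]1[CH:10]=[C:11]2c1ccccn1>>C[c:2]1[cH:5][cH:9][c:11](-c2ccccn2)[cH:10][cH:1]1.O=[C:6]=[O:7]`

As drawn, from left to right, either reaction is a retro-Diels-Alder loss of carbon dioxide from the bicyclic adduct of a 2-pyrone and an alkyne.

The trifluoromethyl member and the 2-pyridyl member share one skeleton: a bicycle whose bridgeheads, C1 and C9, each carry one hydrogen and are joined by three bridges of two atoms each. One bridge is the alkene C5-C2, with a methyl group on C2. The second is the alkene C11-C10. The third is the lactone unit, in which the carbonyl carbon C6 is bonded to C9 and the ring oxygen O7 to C1. In both members the reaction as drawn breaks two bonds, C9-C6 and C1-O7, and no new bond joins two atoms that were apart. O7-C6 rises to a double bond in the carbon dioxide that departs. The six carbons left behind make up a benzene ring: C9-C5, C9-C11, C2-C1 and C1-C10, single as drawn in the reactant, gain double-bond character, and C5-C2 and C11-C10, double as drawn, become bonds of the benzene ring. The one group that differs stands on C11: a trifluoromethyl group in the trifluoromethyl member, and a pyridine ring bonded through the carbon next to its nitrogen in the 2-pyridyl member. C11 is bonded directly to C9, and the group therefore sits next to an atom that loses a bond. C10 lies between C11 and C1. The other product of each member is a benzene ring bearing the methyl group on C2 and the varied group on C11, para to each other.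

The kind of energy and the medium stay the same throughout: electronic energy, in the gas phase; each structure is the one optimised at B3LYP-D3(BJ)/def2-SVP, whatever the level of its energy; both members' barriers are counted from the reactant at its lowest located minimum; two barriers that lie 1.0 kcal/mol or less apart count as too close to call.

At B3LYP-D3(BJ)/def2-SVP one finds a barrier of 16.1 kcal/mol for the trifluoromethyl member and of 14.9 kcal/mol for the 2-pyridyl member; the 2-pyridyl member's is the lower by 1.2 kcal/mol.

At B3LYP-D3(BJ)/def2-TZVP the calculation gives 14.5 kcal/mol for the trifluoromethyl member and 12.8 kcal/mol for the 2-pyridyl member; between the two lies a gap of 1.7 kcal/mol, the 2-pyridyl member being the lower.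

Set against B3LYP-D3(BJ)/def2-SVP, B3LYP-D3(BJ)/def2-TZVP moves the trifluoromethyl member's barrier by -1.6 kcal/mol and the 2-pyridyl member's by -2.1 kcal/mol; the 2-pyridyl member's barrier less the trifluoromethyl member's makes a gap of -1.2 kcal/mol before the change and of -1.7 kcal/mol after, a move of 0.5 kcal/mol.

Among 329 counted pairs that 247 reactions of the class form, 1.6 kcal/mol is the median size of a barrier's move and 0.2 kcal/mol that of a gap's; eight of ten gaps move by 0.3 kcal/mol or less; 129 of the pairs have a gap that is called at B3LYP-D3(BJ)/def2-SVP: at B3LYP-D3(BJ)/def2-TZVP the order is kept in 111 of these, turned round in none and too close to call in 18; this pair is one of those counted.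

For a further pair of this class, the gap at B3LYP-D3(BJ)/def2-TZVP is usually found within 0.3 kcal/mol of the gap at B3LYP-D3(BJ)/def2-SVP; the barriers themselves move at least twice as far: 1.6 kcal/mol in the median against 0.2 kcal/mol; what is counted is what the change of level does to a pair's gap, not the error of either level.

This pair's gap moves by 0.5 kcal/mol, beyond the allowance of 0.3 kcal/mol; the pair's order holds: the 2-pyridyl member has the lower barrier at B3LYP-D3(BJ)/def2-SVP and at B3LYP-D3(BJ)/def2-TZVP.

How often such an estimate holds was counted on some computed cases of the class; for further cases it may hold less often.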